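Start with what the forecaster could see: the structures and the bonds that change. What it could not see was any number from the calculation, neither an energy nor a length. You have the same view now: `c1([C@:7](OC)([O-:1])[NH2+:8]CCC)c(Oc2ccccc2)c(C#N)c(s1)SC(C)C.c1[nH:10][c:5](ccc1)=[O:6]>>[OH:1][C@:7](OC)([NH:8]CCC)c1c(Oc2ccccc2)c(c(SC(C)C)s1)C#N.[OH:6][c:5]1cccc[n:10]1`

At C7 sit O1, N8, the methoxy group and the thiophene ring. In the substrate N8 carries a positive formal charge and O1 a negative one. In the pyridone N10 bears H10, and C5 bears O6. As drawn, the step is a proton relay through 2-pyridone that turns a zwitterionic tetrahedral adduct into the neutral form. Two bonds form, O1-H10 and H8-O6, and two break, N8-H8 and N10-H10.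

What would you reason from that alone? The forecaster reasoned that opposite charges on O1 and N8 would be very costly. It expected the reactants to lie high, and it expected neutralisation to release a great deal of energy. The step should then be strongly downhill, with an early transition state. The forecaster judged that some reorganisation would be needed even so, and that this should make up the barrier.

And the two moving hydrogens? The forecaster expected them to move unevenly. The forecaster reasoned that O1 should be the strongest base present and that the pyridone hydrogen should be fairly acidic. H10 should therefore lead, and O1-H10 should be a short partial bond at the saddle point. H8 should lag, since O6 should become basic only as N10 gave up H10. N8-H8 was expected to be only moderately stretched.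

The geometries and energies rest on OrbMol v2, which is a neural network potential. The measure is gas-phase electronic energy, from the path's first minimum, unless noted; at the reactant end the molecules lie together as one complex.

How high is the barrier, then? The computed climb comes out as a barrier that comes to 5.6 kcal/mol. The blind forecast of 3.0 kcal/mol for the barrier lies 2.6 kcal/mol under the calculated value. For the step as a whole, the computation gives a reaction energy that comes to -4.8 kcal/mol between the minima at either end, with the products together as one complex. The path was followed from a single starting conformer.

Now turn to the transition state, and to H10. The optimised structures have an O1-H10 separation of 0.99 Å at the end of the path and O1-H10 measuring 1.20 Å in the transition structure. The guess of 1.22 Å for O1-H10 is 0.02 Å longer than the calculated value. Now set that beside the other new bond: O1-H10 in the transition state, 1.20 Å, is shorter than H8-O6, 1.32 Å. What of the bond that H10 gives up? Here you have N10-H10 measuring 1.04 Å at the start of the path and N10-H10 measuring 1.28 Å in the transition state.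

How far has each bond changed at the saddle point? Wiberg bond orders come from GFN2-xTB. Around H10 you find O1-H10 with a bond order of 0.45 at the saddle point and N10-H10 with a bond order of 0.43. Around H8, the same structure has H8-O6 with a bond order of 0.32 and N8-H8 with a bond order of 0.55. Away from the hydrogens, it shows C7-O1 with a bond order of 1.12 and O6-C5 with a bond order of 1.35.

That leaves the length of the bond on N8, with N8-H8 of length 1.05 Å at the reactant end and N8-H8 measuring 1.19 Å in the transition structure. The forecast of 1.12 Å for N8-H8 is 0.07 Å shorter than the calculated value. The potential imitates ωB97M-V with def2-TZVPD. A shift fitted to DFT on like steps lowered the energy of the saddle point by three tenths of a kcal/mol.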